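The aryl group of `N#Cc1ccc([C:5]2=[CH:9][CH2:4][N:2]=[N:7][CH2:6]2)cc1` sits on C5, and this aryl ring carries a cyano group at the position opposite C5. C5 shares the one carbon-carbon double bond of the ring with C9, which holds a single hydrogen. From C5 the ring runs through C9 to C4, on to N2 and N7, then to C6, and C6 is bonded back to C5. C4 and C6 are both methylene carbons, and each is attached to one nitrogen of the nitrogen-nitrogen double bond. C4 stands next to C9 and C6 stands next to C5, so the carbon that bears the aryl group is directly beside C6 and two bonds away from C4. The ring as drawn has six members.

As drawn, from left to right, this step is a retro-Diels-Alder loss of dinitrogen from a 3,6-dihydropyridazine to a diene.

Two bonds break, C4-N2 and C6-N7. C4-C9 and C5-C6 each rise to a double bond, and C9-C5 drops to a single bond. N7-N2 rises to the triple bond of dinitrogen.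

From these structures, one would expect six electrons to shift around a cyclic array. The forecaster reasoned that the step would therefore pass through one transition state in one stage. The forecaster argued that a stepwise route through a diradical would cost too much to compete. The forecaster judged that the strong driving force toward dinitrogen would keep the barrier moderate, and it guessed a value for that barrier. The saddle point was expected to lie midway through the stretching of the two breaking bonds.

The aryl group gave the forecaster a reason to tell those two bonds apart. The forecaster reasoned that stretching C4-N2 would leave radical or charge character at C4. That character should spread through C9 onto C5 and into the cyanoaryl ring. Stretching C6-N7 was thought to be less helpful, with the aryl group expected to sit on the central carbon of the allyl unit. The forecaster concluded that C4-N2 would change before C6-N7 within the single stage.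

Now the path, followed from the reactant end. Energies are given in electronic energy at B3LYP-D3(BJ)/def2-SVP in the gas phase, unless something else is named, and a barrier is counted from the minimum at the reactant end of the path. Bond orders are Wiberg bond orders in the IAO basis.

On the climb, attention goes to the two carbon-nitrogen bonds of the ring: at 24% of the stretch of the path in which the bonds change the electronic energy at B3LYP-D3(BJ)/def2-SVP in the gas phase is 9.4 kcal/mol above the minimum at the reactant end of the path, with C4-N2 at 1.85 Å (bond order 0.61), C6-N7 at 1.74 Å (0.68).

Where does the transition state lie? The transition state lies at 28% of the stretch of the path in which the bonds change.

How high is this saddle point? The calculation gives a barrier of 9.7 kcal/mol in electronic energy above the minimum at the reactant end of the path at B3LYP-D3(BJ)/def2-SVP in the gas phase. Beside it stands a barrier of 12.6 kcal/mol in electronic energy above the minimum at the reactant end of the path at ωB97M-V/def2-TZVP//B3LYP-D3(BJ)/def2-SVP in the gas phase. The blind forecast of 29.0 kcal/mol for the barrier in electronic energy above the minimum at the reactant end of the path at B3LYP-D3(BJ)/def2-SVP in the gas phase came out 19.3 kcal/mol too high.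

Its place on the path comes next: the blind forecast that the transition state would be central does not hold: judged by how far the bond changes have come, the transition state is early. As for the shape of the path, the forecast that the path would run in one stage holds: along the path the bonds change in one stage.

Do the two bonds change together or one after the other? C4-N2 is half changed at 33% of the stretch of the path in which the bonds change, and C6-N7 is half changed at 38% of that stretch. The blind forecast that C4-N2 would change before C6-N7 along the path stays open: the calculation does not settle it.

The same two carbon-nitrogen bonds are the place to look once more, on the far side of the saddle point: at 97% of the stretch of the path in which the bonds change the electronic energy at B3LYP-D3(BJ)/def2-SVP in the gas phase is 20.5 kcal/mol below the minimum at the reactant end of the path, with C4-N2 at 2.52 Å (bond order 0.05), C6-N7 at 2.48 Å (0.06).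

The point at 97% of that stretch is not the path's end: its energy stands 9.7 kcal/mol above the minimum at the product end of the path. The step carries a -30.2 kcal/mol reaction energy in electronic energy between the minima at the two ends of the path at B3LYP-D3(BJ)/def2-SVP in the gas phase. For steps of this kind the more reliable ωB97M-V/def2-TZVP puts the reaction energy about 5 kcal/mol lower than B3LYP-D3(BJ)/def2-SVP does, which would make it about -35 kcal/mol for this step.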